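`C[C:3](=[O:8])[CH:4](O)[C:2](N)=O`

The ring in which the bonds change holds four atoms at the saddle point, C2, C4, C3 and O8, and the step is drawn as `C[C:3](=[O:8])[CH:4](O)[C:2](N)=O>>C/[C:3]([O:8][C:2](N)=O)=[CH:4]\O`. What changes in this step is this: a carbon-oxygen bond forms, a carbon-carbon bond breaks, a carbon-carbon single bond becomes a double bond and a carbon-oxygen double bond becomes a single bond; the class of this step holds steps that start from one molecule, taken from two public data sets and computed anew, that share one pattern of such changes with it. In the steps of one class the same bonds change and the same ones share an atom; the members have at most 10 non-hydrogen atoms.

What is the starting molecule? It is an open chain that holds a ketone and an amide. C3 is the ketone carbon: it carries a methyl group, a double bond to O8 and a single bond to C4. C4 bears a hydroxyl group and one hydrogen, and it stands between C3 and C2. C2 is the amide carbon, with its carbonyl oxygen and its amino group.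

Which bonds change? The C2-O8 bond forms between the amide carbon and the ketone oxygen. C2-C4 breaks. C3-C4 rises to a double bond, and C3-O8 drops to a single bond.

What is new in the product? It is a carbamate, in which O8 links C3 to C2, and C2 bears O8, the carbonyl oxygen and the amino group. It is also an enol: C3 carries the methyl group and O8 on the new double bond, and C4 carries the hydroxyl group and the hydrogen.

In this class one molecule passes through the saddle point; its barriers here are measured from the minimum at the reactant end of the path, at B3LYP-D3(BJ)/def2-SVP, gas phase, on that level's own geometries and harmonic frequencies. No vibration is ever at rest; what all of them keep at absolute zero is the zero-point energy, and its change enters the barrier. This step has an electronic barrier of 72.0 kcal/mol; with zero-point energy it stands at 69.2 kcal/mol: a correction of -2.8 kcal/mol. -2.4 kcal/mol is the median correction over 244 of the class's steps, and -3.3 kcal/mol to -1.3 kcal/mol holds four in five of them; the step told here lies inside that range. A margin of 1.1 kcal/mol around the electronic barrier less 2.4 kcal/mol took in at least four in five of these steps: keep it for a further step. 72.0 kcal/mol less 2.4 kcal/mol leaves 69.6 kcal/mol; computed: 69.2 kcal/mol; the gap, 0.4 kcal/mol, lies inside the margin.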